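What has to be made and broken, and between which atoms, in `[N-:8]=[N+:3]=[O:9].C1CC([CH:7]=[CH2:6])C1>>C1CC([C@@H:7]2[O:9][N:3]=[N:8][CH2:6]2)C1`?

The step drawn here, read from left to right, is a 1,3-dipolar cycloaddition of nitrous oxide to an alkene.

O9-C7 and N8-C6 are the two bonds to make, and no bond breaks outright. O9-N3 drops to a single bond, and C7-C6 drops to a single bond. On the left stands nitrous oxide, `[N-:8]=[N+:3]=[O:9]`, a chain of three atoms with O9 and N8 at its ends and N3 in the middle; N3 bears a positive formal charge and N8 a negative one. Beside it stands the alkene `[CH2:6]=[CH:7]C1CCC1`, whose double bond joins the methylene end C6 to C7, and C7 carries one hydrogen and a cyclobutane ring. On the right stands one neutral molecule, `C1CC([C@H:7]2[CH2:6][N:8]=[N:3][O:9]2)C1`: a five-membered ring of C7, O9, N3, N8 and C6, with a double bond between N3 and N8 and no formal charges. In it, C7 is a stereocentre, drawn with one configuration.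

A reaction energy is the difference between the separate, relaxed molecules of the two sides; one set of geometries, optimised at B3LYP-D3(BJ)/def2-SVP, serves both levels; all energies are electronic energies in the gas phase. At M06-2X/def2-TZVP this step's reaction energy is -12.7 kcal/mol; at ωB97M-V/def2-TZVP it is -14.4 kcal/mol; that is a shift of -1.7 kcal/mol. Over 152 counted steps of this class, the shift has a median of -2.5 kcal/mol, eight of ten from -3.0 kcal/mol to -1.8 kcal/mol; this step is among those counted and lies over that span. On a further step of the class, the reaction energy at ωB97M-V/def2-TZVP is estimated as the one at M06-2X/def2-TZVP less 2.5 kcal/mol, with a margin of 0.7 kcal/mol (how far the span above reaches from its median); what the margin covers is the shift's spread among the counted steps, not the error of either level. Worked on this step, -12.7 kcal/mol less 2.5 kcal/mol makes -15.2 kcal/mol, against -14.4 kcal/mol at ωB97M-V/def2-TZVP; the difference, 0.8 kcal/mol, is outside the margin.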